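Looking at `Cl[C:8]#[N+:3][O-:7].CN(C)[C:1]#[C:6]C>>CN(C)[c:1]1[o:7][n:3][c:8](Cl)[c:6]1C`, the forecaster reasoned that the dimethylamino group on C1 would push electron density through the triple bond onto C6. C6 should then be the nucleophilic end of that triple bond, and C1 should be the electrophilic end. On the other molecule the forecaster expected the chlorine to make C8 electrophilic, and it reasoned that the negatively charged O7 would be the nucleophilic end.

What does the drawing itself fix? C8 carries the chlorine and a triple bond to N3, and N3 carries O7. N3 bears a positive formal charge and O7 a negative one. C1 carries the dimethylamino group, C6 carries a methyl group, and a triple bond joins these two carbons. Two bonds must form, C8-C6 and O7-C1, so a five-membered ring closes. The step drawn here, read from left to right, is a 1,3-dipolar cycloaddition of a nitrile oxide to an alkyne. Partner A is `[O-:7][N+:3]#[C:8]Cl`, which bears N3, O7 and C8, and partner B is `C[C:6]#[C:1]N(C)C`, which bears C1 and C6.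

How high should the barrier be, seen from the structures alone? The forecaster judged the ends of the two partners to be well matched, C6 with C8 and O7 with C1. It reasoned that such a match would keep the barrier low.

What should the transition state look like? The forecaster argued that the same polarization would make the transition state quite asynchronous. The bond from C8 to C6 should carry the main attack and should be the more advanced one, while the bond from O7 to C1 should lag behind. A low barrier and a strongly exothermic ring closure should place the transition state early, with both new bonds still long.

Now the calculation, and the height of the climb. Unless something else is named, barriers are counted from the complex of the two partners and given in electronic energy with zero-point energy, in the gas phase, at ωB97M-V/def2-TZVP//B3LYP-D3(BJ)/def2-SVP. In the calculation, the barrier in electronic energy with zero-point energy above the complex of the two partners in the gas phase, always with the saddle point and the minima on both sides as optimised at B3LYP-D3(BJ)/def2-SVP, comes to 6.6 kcal/mol at B3LYP-D3(BJ)/def2-SVP, 4.6 kcal/mol at B3LYP/6-31G(d), 6.8 kcal/mol at B3LYP-D3(BJ)/def2-TZVP, 9.7 kcal/mol at ωB97X-D/6-311+G(d,p) and 12.2 kcal/mol at ωB97M-V/def2-TZVP. The blind forecast of 7.0 kcal/mol for the barrier in electronic energy with zero-point energy above the complex of the two partners at ωB97M-V/def2-TZVP//B3LYP-D3(BJ)/def2-SVP in the gas phase proved 5.2 kcal/mol too low.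

What energy does the whole step release? The closed ring comes with a reaction energy of -91.6 kcal/mol at ωB97M-V/def2-TZVP//B3LYP-D3(BJ)/def2-SVP in the gas phase, in electronic energy with zero-point energy, between the minima at the two ends of the path.

Where do the two forming bonds stand at the saddle point? The optimised structure, with a single imaginary frequency of 287i cm-1, has C8-C6 at 2.19 Å at the transition state. The forecast of 2.15 Å for C8-C6 proved 0.04 Å too short, which counts as a hit. The other forming bond stands at O7-C1 at 3.23 Å. The forecast of 2.55 Å for O7-C1 proved 0.68 Å too short. In the closed ring the path arrives at C8-C6 at 1.43 Å at the product end of the path and O7-C1 at 1.35 Å. For the motion over the saddle point, of the stretching of the two forming bonds in the imaginary mode, C8-C6 makes up 88%.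

How much charge has crossed between the partners by then? The charges are IAO charges and the bond orders are of Wiberg's kind, in the IAO basis, at B3LYP-D3(BJ)/def2-SVP. Partner A has taken up 0.25 e of charge at the transition state, and partner B has given up 0.25 e of charge at the transition state.

How far along is the bond making at that point? The same structure carries a C8-C6 bond order of 0.28 at the transition state and an O7-C1 bond order of 0.07. C8-C6 has covered 22% of the way to its product bond order, and O7-C1 has covered 6% of the way to its product bond order. On average the two forming bonds stand at 14% of their change in bond order. The path runs in one stage. The blind forecast that the transition state would be early holds: the transition state is early.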